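`C[S@:5](=[O:3])[S:8][CH2:1]Cc1ccccc1`

H1-O3 has to form, and H1-C1 and S8-S5 have to break, in the reaction as drawn, `C[S@:5](=[O:3])[S:8][CH2:1]Cc1ccccc1>>C[S:5][OH:3].c1ccc(C[CH:1]=[S:8])cc1`. The step drawn here, read from left to right, is a syn elimination of a thiosulfinate over five centres, giving a thiocarbonyl compound and a sulfenic acid. On the left stands a single molecule, `C[S@:5](=[O:3])[S:8][CH2:1]Cc1ccccc1`. Its S5 is a stereocentre as drawn; it carries a methyl group and a double bond to O3, and a single bond ties it to S8, the second sulfur atom. The other bond of S8 runs to C1, a methylene carbon that carries H1 and a benzyl group. On the right stand two molecules. The hydrogen H1 leaves C1 and ends on O3, which makes H1-O3 the new bond, and H1-C1 is lost. S8-S5 breaks as well, and this is the bond that divides the reactant into its two products. C1-S8 rises to a double bond, and S5-O3 drops to a single bond. The atoms H1, O3, S5, S8 and C1 make up the ring of five atoms at the transition state. One product is the sulfenic acid `C[S:5][OH:3]`, which bears no stereo mark at S5 as drawn. The other is the thiocarbonyl compound `[S:8]=[CH:1]Cc1ccccc1`, with S8 as a terminal sulfur atom held to C1 alone. Throughout this class one molecule becomes two; for both reaction energies the reactant side's energy is taken off the product side's: a difference between the separate, relaxed molecules of the two sides; the level is B3LYP-D3(BJ)/def2-SVP in the gas phase, for geometries and harmonic frequencies too. The correction of this step is -2.3 kcal/mol: its reaction energy is 19.0 kcal/mol in electronic energy and 16.7 kcal/mol with zero-point energy. Zero-point energy is what vibrations hold even at absolute zero; one molecule ends as two, so some vibrations have turned into free motion, and the product side holds less zero-point energy. Over 8,144 computed steps of every class in which one molecule becomes two (up to 24 non-hydrogen atoms), the corrections have their median at -3.8 kcal/mol; -5.0 kcal/mol to -2.4 kcal/mol holds four in five; for any such step of a class not counted here: take 3.8 kcal/mol off its electronic reaction energy; margin 1.4 kcal/mol. Narrowed to this class (83 counted steps) the median correction is -2.5 kcal/mol and four in five fall between -2.8 kcal/mol and -2.0 kcal/mol; the step told here stands inside that range. The finer rule puts the reaction energy with zero-point energy of a further step of the class at its electronic reaction energy less 2.5 kcal/mol, margin 0.5 kcal/mol, that range's farthest reach from its median; the margins told here describe the correction's spread, not the reaction energy's accuracy. Worked on this step, the rule by the count of molecules gives 15.2 kcal/mol; computed: 16.7 kcal/mol; 1.5 kcal/mol apart, outside the count's margin of 1.4 kcal/mol. By the class's rule the estimate is 19.0 kcal/mol less 2.5 kcal/mol, or 16.5 kcal/mol: a gap of 0.2 kcal/mol to the computed 16.7 kcal/mol, inside that rule's margin of 0.5 kcal/mol; on this step the class's rule is the closer of the two.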